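`[RhH:3]<-1(<-[C-]#[O+])(<-[P:1](C(C)C)(C(C)C)C(C)C)(<-[CH:2](=[CH2:5]1)[C@@H]1[C@H](NC(O1)=O)c1ccc(OC)cc1)<-[C-]#[O+]`

A: The five-membered carbamate ring passes through this step untouched, with ring oxygen and ring nitrogen on either side of its carbonyl carbon. The methoxyphenyl group stays on the ring carbon beside that nitrogen, and the isopropyl groups stay on P1.

B: Here is the whole change: `[RhH:3]<-1(<-[C-]#[O+])(<-[P:1](C(C)C)(C(C)C)C(C)C)(<-[CH:2](=[CH2:5]1)[C@@H]1[C@H](NC(O1)=O)c1ccc(OC)cc1)<-[C-]#[O+]>>[Rh:3](<-[C-]#[O+])([C@@H:2]([C@H]1OC(N[C@@H]1c1ccc(OC)cc1)=O)[CH3:5])(<-[C-]#[O+])<-[P:1](C(C)C)(C(C)C)C(C)C`

A: Where do the numbers for it come from?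

B: Both geometries and energies were obtained with a neural network potential, OrbMol v2.

A: And what happens in the step?

B: The step is a hydride shift from rhodium to the end carbon of a bound alkene.

A: What sits on the metal?

B: At the start Rh3 carries triisopropylphosphine and two carbon monoxide ligands, beside H3 and the alkene C2-C5.

A: How do I read the marks around the metal?

B: An arrow in the drawing marks a ligand atom that lends electrons to the metal, and neighbouring carbons with arrows are held side-on as one unit.

A: Which atoms take part?

B: By the drawing, C5-H3 forms, and Rh3-H3 and Rh3-C5 break. The end carbon C5 becomes a methyl group, and C2 stays on Rh3 as an alkyl carbon that carries the carbamate ring.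

A: The drawing leaves some things open. How does the alkene lie against H3?

B: At the start the alkene lies across the line from Rh3 to H3, so its turn is part of the climb.

A: Were other ligand arrangements tried?

B: One arrangement of the ligands was computed.

A: Where does this sit in the catalysis?

B: This is a single step of the cycle, from a complex treated as already formed.

A: Then walk me along the path, starting with the metal.

B: Before the step Rh3-H3 is 1.55 Å, at the saddle point 1.61 Å. Before the step Rh3-P1 is 2.41 Å, at the transition state 2.34 Å. At the saddle point Rh3-C5 reads 2.27 Å. Rh3-C2 measures 2.14 Å at the transition state.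

A: And the carbon framework, with the hydrogen in transit?

B: C5-H3 moves from 1.65 Å at the saddle to 1.09 Å after the step. C2-C5 is 1.39 Å before the step, 1.42 Å at the saddle point and 1.53 Å after the step.

A: What angles does the moving hydrogen make?

B: The angle C2-Rh3-H3 measures 80° at the saddle point. At the transition state the angle Rh3-H3-C5 comes to 88°.

A: Which level stands behind the energies?

B: OrbMol v2 approximates ωB97M-V/def2-TZVPD, and a small network taught at this level on like steps corrected its electronic energies.

A: What serves as the reference?

B: Gas-phase electronic energy is meant, counted from the starting minimum. The step takes a climb of 9.0 kcal/mol to the saddle point. The path was followed from a single starting conformer.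

A: And the far side of the path?

B: The end lies 13.2 kcal/mol below the start, and the methyl-bearing product faces an activation barrier of 22.2 kcal/mol for the way back.

A: Does zero-point energy enter these figures?

B: Zero-point energy is missing from the electronic energies, while a hydrogen moves in this step.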